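`CCC(=O)c1cccc[c:1]1[O:9]/[C:7](C)=[N:8]/C>>CCC(=O)c1cccc[c:1]1[N:8](C)[C:7](C)=[O:9]`

`C/[N:8]=[C:7](\C)[O:9][c:1]1ccccc1Cl>>C[N:8]([C:7](C)=[O:9])[c:1]1ccccc1Cl`

The two reactions shown share their class: either one, taken from left to right as drawn, is a Chapman rearrangement.

The single change between the two structures is one group on the benzene ring: the propanoyl member carries a propanoyl group where the chloro member carries a chlorine atom. On the left-hand side of each reaction stands an aryl imidate: ring carbon C1 holds O9, O9 holds C7, and C7 is double-bonded to N8, with a methyl group on C7 and another on N8. On the right-hand side stands a tertiary amide: N8 is bonded to C1 and to C7, and O9 is the carbonyl oxygen of C7. In both members C1-N8 forms and C1-O9 breaks, so the ring carbon C1 exchanges oxygen for nitrogen. O9-C7 rises to a double bond and C7-N8 drops to a single bond. The changed group stands on the ring carbon next to C1, on none of the atoms whose bonds change. In the propanoyl member that ring carbon holds the carbonyl carbon of the propanoyl group, in the chloro member the chlorine atom. On the left-hand side this places the group next to the carbon bearing O9, and on the right-hand side next to the carbon bearing N8.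

Either member's reaction energy is a difference between the reactant and the product, each at its lowest located minimum: right-hand side less left-hand side; which member has the lower, that is the more negative, reaction energy is said only for differences above 1.0 kcal/mol; reactants and products keep their gas-phase structures, and the solvent model is applied to these in a single-point calculation; the reaction energies compared are electronic ones, from the single level B3LYP-D3(BJ)/def2-SVP.

In the gas phase the reaction energy of the propanoyl member is -19.5 kcal/mol and that of the chloro member -22.1 kcal/mol; the two differ by 2.6 kcal/mol, with the chloro member the lower.

In a conductor-like polarizable continuum model of acetonitrile the propanoyl member shows a reaction energy of -20.7 kcal/mol, the chloro member one of -23.3 kcal/mol: a difference of 2.6 kcal/mol, and the chloro member lies lower.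

On paper, the chloro member's reaction forwards and the propanoyl member's backwards add up to an exchange, whose energy is the chloro member's reaction energy less the propanoyl member's.

From the gas phase to the conductor-like model of acetonitrile, -1.2 kcal/mol is the shift of the propanoyl member's reaction energy and -1.2 kcal/mol that of the chloro member's: the difference stays at -2.6 kcal/mol, the same to the tenth.

For this class the count runs over 178 pairs, which draw on 132 reactions: this change of medium shifts a reaction energy by 1.3 kcal/mol and the difference within a pair by 0.3 kcal/mol, median sizes; in eight pairs out of ten the difference changes by at most 0.9 kcal/mol; of 67 pairs with a lower member in the gas phase, that member is still the lower in the conductor-like model of acetonitrile in 47, the other one in 1, and the call is too close in 19; this pair is part of that count.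

Given a further pair from this class, no correction is applied: the difference in the gas phase is taken over in the conductor-like model of acetonitrile, and eight times out of ten that misses by 0.9 kcal/mol or less; the ranking is kept in 47 of 67 ranked pairs; one reaction energy alone shifts by 1.3 kcal/mol in the median, at least double the 0.3 kcal/mol of a difference; the 0.9 kcal/mol reflects how the differences scatter, not how accurate the continuum model is.

The rule holds exactly here: the difference is the same to the tenth at both settings; and the chloro member keeps the lower reaction energy from the gas phase to the conductor-like model of acetonitrile.

How often such an estimate holds was counted on some computed cases of the class; for further cases it may hold less often.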